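`O=[C:2]=[CH:9]F.COC(=O)OC[CH:3]=[O:6]>>COC(=O)OC[C@H:3]1[C@H:9](F)[C:2](=O)[O:6]1`

`O=[C:2]=[CH:9]Br.COC(=O)OC[CH:3]=[O:6]>>COC(=O)OC[C@@H:3]1[C@@H:9](Br)[C:2](=O)[O:6]1`

The two reactions shown share their class: either one, taken from left to right as drawn, is a [2+2] cycloaddition of a ketene with a carbonyl compound to a beta-lactone.

The fluoro member and the bromo member start from the same aldehyde: a methyl carbonate whose methylene end carries the aldehyde carbon C3, double-bonded to its oxygen O6. The other molecule on each left-hand side is a ketene, in which C2 is double-bonded to its own oxygen and to C9, and C9 carries one hydrogen and the halogen. Each right-hand side holds a single molecule, a beta-lactone, with a four-membered ring of C3, C9, C2 and O6. Two bonds form, C9-C3 and C2-O6, and these close the ring. The C9-C2 double bond drops to a single bond, and so does the C3-O6 double bond. The one group that is changed is that halogen: fluorine in the fluoro member, bromine in the bromo member. On the left-hand side it sits on C9, the end carbon of the ketene. On the right-hand side it sits on the same carbon, now a ring atom bonded to C3 and C2. In both reactions, then, the changed group stands directly on an atom whose bonds change.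

One definition serves both members: right-hand side less left-hand side, taken between the separate, relaxed molecules of the two sides; the same structures, those optimised at B3LYP-D3(BJ)/def2-SVP, are used at both levels; reaction energies are ranked with their signs, the more negative being the lower, and not ranked at 1.0 kcal/mol or less apart; what is compared throughout is the electronic reaction energy in the gas phase.

The fluoro member's reaction energy at B3LYP-D3(BJ)/def2-SVP amounts to -45.6 kcal/mol, the bromo member's to -37.9 kcal/mol; the difference comes to 7.7 kcal/mol, and the lower value belongs to the fluoro member.

At ωB97M-V/def2-TZVP the reaction energy of the fluoro member is -46.0 kcal/mol and that of the bromo member -37.9 kcal/mol; the difference comes to 8.1 kcal/mol, and the lower value belongs to the fluoro member.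

The difference, the bromo member's reaction energy less the fluoro member's, is itself a reaction energy: that of a formal exchange, the bromo member's reaction run forwards and the fluoro member's run backwards.

The shifts from B3LYP-D3(BJ)/def2-SVP to ωB97M-V/def2-TZVP are -0.4 kcal/mol (the fluoro member) and 0.0 kcal/mol (the bromo member); the difference between the two changes by 0.4 kcal/mol, from +7.7 kcal/mol to +8.1 kcal/mol.

The count for this class covers 461 pairs built from 357 reactions: by size, reaction energies shift by 0.8 kcal/mol in the median and differences change by 0.4 kcal/mol; eight in ten differences change by no more than 0.9 kcal/mol; ranking is possible at B3LYP-D3(BJ)/def2-SVP for 393 pairs: at ωB97M-V/def2-TZVP the ranking comes out the same in 382, opposite in none, too close to call in 11; that count includes this pair.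

On a further pair from this class, no correction is applied: the difference at B3LYP-D3(BJ)/def2-SVP is taken over at ωB97M-V/def2-TZVP, and eight times out of ten that misses by 0.9 kcal/mol or less; the lower member stays the lower in 382 of 393 pairs that can be ranked; single reaction energies are shifted at least twice as much, 0.8 kcal/mol against 0.4 kcal/mol in the median; what is measured is the change of level, not the error of either level.

In this pair the difference changes by 0.4 kcal/mol, within the rule's 0.9 kcal/mol; the ranking is the same both times: the fluoro member lies lower at B3LYP-D3(BJ)/def2-SVP and at ωB97M-V/def2-TZVP.

How often such an estimate holds was counted on some computed cases of the class; for further cases it may hold less often.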